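A: How high is the barrier for this ketone?

B: Take the drawing first. `CC[C@@]1(c2ccccc2Cl)CCCC[C:1]1=[O:2].[RuH:6]<-1<-2<-3<-4<-5<-6(<-[c]7([cH]1[c]2([cH]5[c]4([cH]37)C)C)C)[O]CC[NH:4]6C>>CC[C@@]1(c2ccccc2Cl)CCCC[C@@H:1]1[OH:2].[Ru:6]<-1<-2<-3<-4<-56(<-[cH]7[c]5([cH]4[c]3([cH]1[c]72C)C)C)[O]CC[N:4]6C`. OrbMol v2 (a neural network potential) provided both energies and geometries. Arrows mark ligand atoms that lend electrons to the metal, and neighbouring carbons with arrows are held side-on as one unit.

A: What sits on the metal?

B: In the starting complex Ru6 carries mesitylene and an amino alkoxide. Ru6 also holds the hydride H6, and N4 holds H4 and a methyl group. C1 and O2 form the carbonyl group of a carbocyclic ring, and a ring carbon bonded to C1 bears an ethyl group and a chlorophenyl group. The two drawn molecules form a single complex at the start and at the end.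

A: What does the step do?

B: The step is the reduction of a carbonyl group by a ruthenium hydride and the amine bound beside it. As the drawing has it, C1-H6 and O2-H4 form, and Ru6-H6 and N4-H4 break.

A: Was there a forecast?

B: The forecaster had the drawing, the kind of step, the method and a note on the starting form, but no number. The forecaster judged the hydride on Ru6 electron-rich, fed by the mesitylene with its donating methyl groups and by the anionic alkoxide oxygen. It reasoned that the moderately acidic H4 made metal and nitrogen a well-matched pair, and it expected the ketone to dock through a hydrogen bond from H4 to O2. It expected one concerted but asynchronous passage, with the hydride leading and the proton staying largely on N4 until O2 had gained negative charge. It judged the ketone less electrophilic than an aldehyde and reasoned that the ethyl group and the ortho-chlorinated aryl ring on the neighbouring carbon crowded the approach of C1 to the mesitylene, adding to the barrier, with the inductive pull of the ring offering slight compensation. It reasoned that a start keeping the hydrogen bond carried no docking cost, and it judged the electronic barrier modest. It expected, for a moderately unreactive ketone, a saddle point with substantial hydride transfer, the metal keeping partial contact with the departing hydride.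

A: What did the calculation find?

B: OrbMol v2 was fitted to ωB97M-V/def2-TZVPD; a small network trained at this level on similar steps corrected its electronic energies. Electronic energies hold no zero-point energy, and a hydrogen moves in this step. The scale is gas-phase electronic energy, from the starting minimum. The step passes through a saddle point 16.1 kcal/mol above the start. Just one starting arrangement and conformer of the partners was followed. The end lies at 0.4 kcal/mol against the start, which counts as level. On the barrier the forecaster gave 11.0 kcal/mol, which is 5.1 kcal/mol too low.

A: What does the saddle point look like?

B: The hydride still bridges metal and carbon at the saddle point, nearer to carbon, while the proton is on the move. C1-H6 is 1.27 Å at the saddle point. For C1-H6 in the transition state the forecast stood at 1.50 Å, 0.23 Å too long. Ru6-H6 is 1.92 Å at the transition state. The guess for Ru6-H6 at the saddle, 1.75 Å, lay 0.17 Å too short. O2-H4 is 1.47 Å at the saddle point, and N4-H4 is 1.09 Å in the transition state. O2-C1 measures 1.31 Å in the transition state. Ru6-N4 measures 2.13 Å in the transition state. The angle Ru6-H6-C1 is 147° in the transition state, and the angle N4-H4-O2 measures 169° in the transition state.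

A: What stays open?

B: No bond lengths are given for the start and the end, as too few were checked. The path runs through to the alcohol, and it is less sure that no ion pair, with the hydride alone moved, lies on the way behind a saddle point of its own. The earlier and later steps of the cycle were not calculated.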